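`C/[N:4]=[C:7](\c1ccccn1)[O:6][c:3]1ccccc1>>C[N:4]([C:7](c1ccccn1)=[O:6])[c:3]1ccccc1`

`C/[N:4]=[C:7](\c1ccc(C#N)cc1)[O:6][c:3]1ccccc1>>C[N:4]([C:7](c1ccc(C#N)cc1)=[O:6])[c:3]1ccccc1`

The two reactions drawn here belong to one class: read from left to right, each is a Chapman rearrangement.

Same in both: a phenoxy group bonded to C7 through O6, a methyl group on N4, and a double bond between C7 and N4, so each starting molecule is an aryl imidate. C3 is the carbon of the phenyl ring that carries O6. The bond changes are shared as well: the C3-N4 bond forms and the C3-O6 bond breaks, which carries the phenyl group from O6 over to N4. O6-C7 rises to a double bond, and C7-N4 drops to a single bond.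

What differs is the group on C7: a 2-pyridyl group in the 2-pyridyl member, a 4-cyanophenyl group in the 4-cyanophenyl member. C7 neither gains nor loses a neighbour; only the orders of its bonds to O6 and N4 change. So the varied group stands on an atom with no forming or breaking bond, directly next to N4 and O6, the two atoms that trade C3. The 2-pyridyl group is a six-membered ring whose ring nitrogen lies next to the ring carbon of attachment. The 4-cyanophenyl group is a benzene ring with its cyano group para to the attachment.

Products: each member gives a tertiary amide. C7 is now the carbonyl carbon and still carries the varied group, and N4 carries the methyl and phenyl groups.

At 1.0 kcal/mol or less a gap counts as too close to call; the zero of both barriers is the reactant at its lowest located minimum; all barriers here come from one level, B3LYP-D3(BJ)/def2-SVP, in the gas phase; both kinds of energy rest on the geometries computed at B3LYP-D3(BJ)/def2-SVP, and the harmonic frequencies are computed there too; 298.15 K and 1 atm, ideal gas, are the conditions of the free energies. In electronic energy the calculation gives 39.1 kcal/mol for the 2-pyridyl member and 40.5 kcal/mol for the 4-cyanophenyl member, a gap of 1.4 kcal/mol with the 2-pyridyl member as the lower. The 2-pyridyl member comes to a barrier of 38.9 kcal/mol in free energy, the 4-cyanophenyl member to one of 39.6 kcal/mol: the two lie 0.7 kcal/mol apart, too close to call. The 2-pyridyl member's barrier moves by -0.2 kcal/mol from electronic energy to free energy, the 4-cyanophenyl member's by -0.9 kcal/mol; taken as the 4-cyanophenyl member's barrier less the 2-pyridyl member's, the gap is +1.4 kcal/mol in electronic energy and +0.7 kcal/mol in free energy, a move of 0.7 kcal/mol. With 178 pairs of 132 reactions of this class counted, the median size of a barrier's move is 1.0 kcal/mol, that of a gap's move 0.5 kcal/mol; 0.9 kcal/mol or less holds for eight of ten gaps; counted over the 99 pairs whose gap is called in electronic energy: the same order in free energy in 79, the other order in none, too close to call in 20; this pair is among those counted. Where a further pair of the class comes in, carry the gap over from electronic energy to free energy unchanged and allow 0.9 kcal/mol, which covers eight cases of ten; against a gap's 0.5 kcal/mol, a barrier's own median move is 1.0 kcal/mol: twice as much or more; the 0.9 kcal/mol comes from the spread of the gaps' moves and holds nothing of the error of the harmonic treatment. For this pair the gap's move is 0.7 kcal/mol: within the 0.9 kcal/mol of eight in ten; and the order that is called in electronic energy cannot be called in free energy.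

How often such an estimate holds was counted on some computed cases of the class; for further cases it may hold less often.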